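Which bonds have to be made and broken, by atom label, when `[CH:7]#[N+:8][O-:3].CC(C)C(=O)[CH:9]=[CH2:5]>>CC(C)C(=O)[C@H:9]1[O:3][N:8]=[CH:7][CH2:5]1` is read from left to right, and what is each molecule on the two sides?

As drawn, from left to right, this step is a 1,3-dipolar cycloaddition of a nitrile oxide to an alkene.

Two bonds have to be made: C7-C5 and O3-C9. Nothing is severed outright: C5-C9 drops to a single bond, and C7-N8, a triple bond on the left, stands as a double bond on the right. The nitrile oxide `[CH:7]#[N+:8][O-:3]` has one hydrogen on C7; N8 bears the formal positive charge and O3 the formal negative one. The alkene `CC(C)C(=O)[CH:9]=[CH2:5]` is a ketone: its vinyl group ends in the methylene carbon C5, and C9 bears one hydrogen and the carbonyl carbon, which in turn carries an isopropyl group. The product `CC(C)C(=O)[C@H:9]1[O:3][N:8]=[CH:7][CH2:5]1` is one neutral molecule with a ring of five atoms, in the order O3, N8, C7, C5, C9. Neither N8 nor O3 carries a formal charge there. C9 holds the isopropyl ketone side chain on the ring and is a stereocentre, drawn with one configuration.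

The comparison is of electronic energies in the gas phase; one set of geometries, optimised at B3LYP-D3(BJ)/def2-SVP, serves both levels; by reaction energy is meant the difference between the separate, relaxed molecules of the two sides. For this step the calculation gives a reaction energy of -38.3 kcal/mol at B3LYP/def2-SVP and of -43.2 kcal/mol at B3LYP-D3(BJ)/def2-SVP: a shift of -4.9 kcal/mol. Within the class, over 1,539 counted steps, the shift has its median at -7.3 kcal/mol; -8.8 kcal/mol to -5.9 kcal/mol holds eight of ten; among those counted, this step lies over that span. Given a further step of the class, the estimate of the reaction energy at B3LYP-D3(BJ)/def2-SVP is the value at B3LYP/def2-SVP less 7.3 kcal/mol, allowing 1.5 kcal/mol (how far that span reaches from its median); such a margin covers the move from one level to the other and says nothing of the error left at the second. On this step: -38.3 kcal/mol less 7.3 kcal/mol gives -45.6 kcal/mol, against -43.2 kcal/mol at B3LYP-D3(BJ)/def2-SVP; the two values lie 2.4 kcal/mol apart, outside the margin.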